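`N#CC[C:9]#[N+:2][S-:7].C/[CH:4]=[N:1]/c1ccc(Cl)cc1`

Two bonds to make, C9-C4 and S7-N1, and the drawing to read them from is `N#CC[C:9]#[N+:2][S-:7].C/[CH:4]=[N:1]/c1ccc(Cl)cc1>>C[C@@H:4]1[C:9](CC#N)=[N:2][S:7][N:1]1c1ccc(Cl)cc1`. As drawn, from left to right, this step is a 1,3-dipolar cycloaddition of a nitrile sulfide to an imine. This way round is one of two ways in which these two partners could add; calculation alone does not settle which way such partners take in an experiment.

Reading the left side: the nitrile sulfide is a chain of C9, N2 and S7, with a formal plus on N2 and a formal minus on S7. C9 also carries a cyanomethyl group, a methylene joined to a cyano group. The other partner is an imine. Its carbon, C4, bears a methyl group and one hydrogen, and its nitrogen, N1, bears a phenyl ring with chlorine para to N1.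

Now the changes. C9-C4 forms, joining the carbon end of the nitrile sulfide to the imine carbon. S7-N1 forms, joining the sulfur end to the imine nitrogen. C4-N1, drawn double in the imine, drops to a single bond. C9-N2 is drawn triple in the nitrile sulfide and double in the product. Nothing splits off: no bond is drawn as cut outright, and the right side is one molecule.

That molecule contains a five-membered ring of two carbons, two nitrogens and one sulfur. Its atoms run S7, N2, C9, C4, N1, closing back on S7. The product is drawn with no formal charges. S7 has two single bonds, to N2 and N1, and N1 has three single bonds, to S7, C4 and the phenyl ring. C4 is a stereocentre in the product, drawn with one defined configuration, carrying methyl, hydrogen, N1 and C9.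

A reaction energy is the difference between the separate, relaxed molecules of the two sides; all energies are electronic energies in the gas phase; one set of geometries, optimised at B3LYP-D3(BJ)/def2-SVP, serves both levels. For this step the calculation gives a reaction energy of -32.4 kcal/mol at B3LYP-D3(BJ)/def2-SVP and of -41.5 kcal/mol at ωB97M-V/def2-TZVP, a shift of -9.1 kcal/mol. Over 69 counted steps of this class, the median shift is -5.4 kcal/mol and eight of ten fall between -6.8 kcal/mol and -4.4 kcal/mol; this step is not among those counted; it lies under that span. For a further step of this class, the estimate of the reaction energy at ωB97M-V/def2-TZVP is the value at B3LYP-D3(BJ)/def2-SVP less 5.4 kcal/mol; the margin is 1.4 kcal/mol, as far as that span reaches from the median; such a margin covers the move from one level to the other and says nothing of the error left at the second. Worked on this step, -32.4 kcal/mol less 5.4 kcal/mol makes -37.8 kcal/mol; at ωB97M-V/def2-TZVP the calculation gives -41.5 kcal/mol, a gap of 3.7 kcal/mol, outside the margin.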